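`CN(C)C(=O)[C:3]1=[CH:8][CH2:9]N(C)[CH2:5]1`

A: Start with the ring as drawn. It has five members: C3, C8, C9, C5 and a nitrogen. The nitrogen carries a methyl group and is bonded to both C9 and C5. C3 carries the dimethylamide group and is double-bonded to C8. C5 is joined to C3, and C9 is joined to C8, so the two saturated ring carbons flank that double bond. Each of them holds two hydrogens. H5 sits on C5 and H9 sits on C9.

B: And the step itself?

A: As drawn: `CN(C)C(=O)[C:3]1=[CH:8][CH2:9]N(C)[CH2:5]1>>CN(C)C(=O)[c:3]1[cH:8][cH:9]n(C)[cH:5]1.[H][H]`. The step drawn here, read from left to right, is a loss of dihydrogen from a five-membered ring (a 1,4-elimination across the ring).

B: Does any group leave the ring apart from those two hydrogens?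

A: No. The dimethylamide group stays on C3 and the methyl group stays on the nitrogen. C5 and C9 each keep one hydrogen. H5 and H9 leave as one molecule.

B: Then which bonds have to change?

A: H9-H5 forms. H9-C9 breaks, and C5-H5 breaks. C9-C8 gains double-bond character. C3-C5 gains double-bond character. C8-C3 drops to a single bond.

B: What would a forecaster expect from these structures alone? Take the barrier.

A: The forecaster reasoned that H9-C9 and C5-H5 would have to be largely broken before H9-H5 could give much back. It expected the ring nitrogen to lower the barrier somewhat by donating electrons into the forming ring system. The forecaster also expected the amide to help by polarizing the transfer. From these points the forecaster inferred a blind figure for the barrier.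

B: Would the two hydrogens go at once?

A: The forecaster argued that a hydrogen leaving C9 with proton character would send its negative charge toward the carbonyl. It expected the ring nitrogen to stabilize electron deficiency at C5. The forecaster concluded that H9-C9 would change before C5-H5.

B: And the shape of the path, and the place of the saddle point?

A: The forecaster pictured the electrons moving in a cyclic array, so both motions should stay coupled and the path should run in one stage. The forecaster judged bond breaking and bond making to be comparably advanced, so the transition state should be central.

B: Now the calculation. On what footing do its energies stand?

A: Barriers are counted from the minimum at the reactant end of the path; unless something else is named they are given in electronic energy, in the gas phase, at B3LYP-D3(BJ)/def2-SVP. By bond order is meant the Wiberg bond order in the IAO basis.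

B: Which point of the path do we read to begin with?

A: The three bonds around H5 and H9 are the ones to watch. 27% into the stretch of the path in which the bonds change, the electronic energy at B3LYP-D3(BJ)/def2-SVP in the gas phase stands at 41.7 kcal/mol above the minimum at the reactant end of the path; H9-H5 is 1.27 Å long (bond order 0.24), H9-C9 is 1.42 Å long (0.61), C5-H5 is 1.38 Å long (0.64).

B: How high is the top?

A: The saddle point gives a barrier of 44.7 kcal/mol in electronic energy above the minimum at the reactant end of the path at B3LYP-D3(BJ)/def2-SVP in the gas phase. Beside it stands a barrier of 47.2 kcal/mol in electronic energy above the minimum at the reactant end of the path at ωB97M-V/def2-TZVP//B3LYP-D3(BJ)/def2-SVP in the gas phase. The blind forecast of 41.0 kcal/mol for the barrier in electronic energy above the minimum at the reactant end of the path at B3LYP-D3(BJ)/def2-SVP in the gas phase was 3.7 kcal/mol too low.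

B: And where on the path does it lie?

A: The transition state comes at 36% of the stretch of the path in which the bonds change. On its position, the blind forecast that the transition state would be central holds: judged by how far the bond changes have come, the transition state is central.

B: Do H9-C9 and C5-H5 part one after the other?

A: H9-C9 and C5-H5 are about equally far along at the transition state. H9-C9 is half changed at 37% of the stretch of the path in which the bonds change, and C5-H5 is half changed at 38% of that stretch. For the sequence, the blind forecast that H9-C9 would change before C5-H5 along the path does not hold: along the path H9-C9 and C5-H5 change together.

B: What about the new bond, H9-H5?

A: Along the path C5-H5 and H9-H5 change together. H9-H5 is half changed at 42% of the stretch of the path in which the bonds change. The blind forecast that the path would run in one stage holds: along the path the bonds change in one stage.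

B: What do the same three bonds look like on the far side of the saddle point?

A: Take a point in the last part of the stretch. 92% into the stretch of the path in which the bonds change, the electronic energy at B3LYP-D3(BJ)/def2-SVP in the gas phase stands at 16.9 kcal/mol above the minimum at the reactant end of the path; H9-H5 is 0.77 Å long (bond order 0.92), H9-C9 is 2.08 Å long (0.05), C5-H5 is 2.04 Å long (0.06). The point at 92% of that stretch is not the path's end: its energy stands 15.1 kcal/mol above the minimum at the product end of the path. The calculation gives a 1.8 kcal/mol reaction energy in electronic energy between the minima at the two ends of the path at B3LYP-D3(BJ)/def2-SVP in the gas phase.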